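`CO[C:9](=[CH2:2])[O:4][CH2:7][C:5](c1ccncc1)=[CH2:1]`

A: The ring in which the bonds change has six atoms, C1, C5, C7, O4, C9 and C2, drawn here for the 4-pyridyl member: `CO[C:9](=[CH2:2])[O:4][CH2:7][C:5](c1ccncc1)=[CH2:1]>>CO[C:9]([CH2:2][CH2:1][C:5](c1ccncc1)=[CH2:7])=[O:4]`. C2-C1 forms and O4-C7 breaks. Around them, C7-C5 rises to a double bond and C5-C1 drops to a single bond, while C9-O4 rises to a double bond and C2-C9 drops to a single bond.

B: And the partner in this comparison?

A: The propyl member, `CCC[C:5](=[CH2:1])[CH2:7][O:4][C:9](OC)=[CH2:2]`, has the same ring. The one change is the group on C5. That atom belongs to the ring, and neither C2-C1 nor O4-C7 ends on it. It is bonded to C1, which gains a bond, and to C7, which loses one.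

B: Then two questions are open. What happens to the barrier, and what happens to each of those two bonds?

A: Take the barrier to begin with. Throughout, energies are given in electronic energy at ωB97M-V/def2-TZVP//B3LYP-D3(BJ)/def2-SVP in the gas phase and a barrier is counted from the reactant at its lowest located minimum, unless something else is named. In the calculation, going from the 4-pyridyl member to the propyl member raises the barrier in electronic energy above the reactant at its lowest located minimum at ωB97M-V/def2-TZVP//B3LYP-D3(BJ)/def2-SVP in the gas phase by 1.6 kcal/mol, from 23.9 kcal/mol to 25.5 kcal/mol.

B: Now the transition states. Take C2-C1, then O4-C7. How far has each come?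

A: A word on terms: by bond order is meant the Wiberg bond order in the IAO basis, by charge the IAO charge, at B3LYP-D3(BJ)/def2-SVP. For the propyl member, the computed structure has this: at the transition state of the propyl member, C2-C1 is less advanced than O4-C7.

B: How evenly do the two bonds change in each member?

A: Here the two can be set side by side: the synchronicity at the transition state of the propyl member, 0.71, is smaller than that at the transition state of the 4-pyridyl member, 0.88.

B: And where on the path do the saddle points stand?

A: The calculation places them like this: the transition state is early in both members. Beyond that, the two members are about the same in the mean share of their change in bond order that the two forming and breaking bonds have made, the charge on C2, the charge on O4, the charge on C7 and the charge on C1, all at the transition state.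

B: Where does the step end?

A: It ends at `C=C(CCC(=O)OC)c1ccncc1` and `C=C(CCC)CCC(=O)OC`, each with a new ester group. For these two products, the reaction energy in electronic energy between the reactant and the product, each at its lowest located minimum at ωB97M-V/def2-TZVP//B3LYP-D3(BJ)/def2-SVP in the gas phase for the 4-pyridyl member, -37.2 kcal/mol, and that for the propyl member, -37.2 kcal/mol, are about the same.

B: And the barriers at the level of the geometries?

A: In that calculation, the barrier in electronic energy above the reactant at its lowest located minimum at B3LYP-D3(BJ)/def2-SVP in the gas phase for the 4-pyridyl member, 20.5 kcal/mol, and that for the propyl member, 21.0 kcal/mol, are about the same.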